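`C[N:8]=[C:7]=[N:1]c1cccc(Cl)c1.C[C:2](=[O:3])[OH:9]`

Note to self: read the drawing first. The central carbon C7 of the carbodiimide sits between two nitrogens: N1 carries the chlorophenyl ring and N8 carries a methyl group. On the acid side, C2 carries a methyl group, is double-bonded to O3 and single-bonded to O9, and O9 holds H9. Written out, the step is `C[N:8]=[C:7]=[N:1]c1cccc(Cl)c1.C[C:2](=[O:3])[OH:9]>>C/[N:8]=[C:7](/[NH:1]c1cccc(Cl)c1)[O:3][C:2](C)=[O:9]`.

The step drawn here, read from left to right, is an addition of a carboxylic acid to a carbodiimide over a ring of six, giving the O-acylisourea.

Three drawn bonds make or break: N1-H9 forms, C7-O3 forms and O9-H9 breaks. As drawn, N1-C7 drops to a single bond, O3-C2 drops to a single bond and C2-O9 rises to a double bond.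

The forecaster pictured the acid as working at both ends: O3 would attack C7, while H9 would pass to N1. The forecaster reasoned that C7, N1, H9, O9, C2 and O3 would close one comfortable cycle. The forecaster concluded that there should be a single transition state with no intermediate, and that the path should run in one stage. The forecaster expected the proton to move to N1 ahead of the closing C7-O3 bond. That proton motion should make C7 more electrophilic, and C7-O3 should close behind it. The forecaster judged that the step would be exothermic without being strongly so. Since the complex should already link O9-H9 to N1, the transition state should sit centrally. The forecaster judged that the barrier would be typical for this type of preorganized complex.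

Now the path, from the reactant end. Barriers are counted from the complex of the two partners; unless something else is named they are given in electronic energy, in the gas phase, at B3LYP-D3(BJ)/def2-SVP. The bond orders are of Wiberg's kind, in the IAO basis and the charges are IAO charges.

The bonds to watch are N1-H9, C7-O3 and O9-H9. 25% into the stretch of the path in which the bonds change, the electronic energy at B3LYP-D3(BJ)/def2-SVP in the gas phase stands at 9.2 kcal/mol above the complex of the two partners; N1-H9 is 1.57 Å long (bond order 0.20), C7-O3 is 2.24 Å long (0.09), O9-H9 is 1.02 Å long (0.65).

Where does the transition state lie? The transition state lies at 46% of the stretch of the path in which the bonds change. The blind forecast that the transition state would be central holds: the three forming and breaking bonds have made 45% of their change in bond order at the transition state, on average: by that measure (under 40% early, over 60% late) it is central; where it lies on the way, in per cent of the stretch, is another measure.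

In the calculation, the climb to that saddle point comes out as a barrier in electronic energy above the complex of the two partners at ωB97M-V/def2-TZVP//B3LYP-D3(BJ)/def2-SVP in the gas phase that comes to 17.4 kcal/mol. The computed profile of the path itself has a barrier in electronic energy above the complex of the two partners at B3LYP-D3(BJ)/def2-SVP in the gas phase that comes to 15.3 kcal/mol. The blind forecast of 17.0 kcal/mol for the barrier in electronic energy above the complex of the two partners at B3LYP-D3(BJ)/def2-SVP in the gas phase came out 1.7 kcal/mol too high, which counts as a hit.

Do N1-H9 and O9-H9 change together or one after the other? Along the path N1-H9 and O9-H9 change together. The blind forecast that the path would run in one stage holds: along the path the bonds change in one stage.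

That leaves the new bonds N1-H9 and C7-O3. The forecast that N1-H9 would change before C7-O3 along the path stays open: the calculation does not settle it.

Back to N1-H9, C7-O3 and O9-H9 once more. 98% into the stretch of the path in which the bonds change, the electronic energy at B3LYP-D3(BJ)/def2-SVP in the gas phase stands at 0.9 kcal/mol below the complex of the two partners; N1-H9 is 1.02 Å long (bond order 0.79), C7-O3 is 1.46 Å long (0.86), O9-H9 is 1.66 Å long (0.10).

The point at 98% of that stretch is not the path's end: its energy stands 4.9 kcal/mol above the minimum at the product end of the path. The calculation gives a reaction energy of -5.8 kcal/mol in electronic energy between the minima at the two ends of the path at B3LYP-D3(BJ)/def2-SVP in the gas phase.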